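At the reactant end of the path stand two separate molecules, with every bond still as drawn. One is the imine `[H]/[N:7]=[CH:6]\C`, in which C6 carries a methyl group and a hydrogen and is doubly bonded to N7, which itself carries a hydrogen. The other is the amino aldehyde `N[CH2:9][CH:8]=O`, in which the methylene carbon C9 bears the amino group and is joined to the formyl carbon C8. The product is `C[CH:6]([NH:7][CH:8]=O)[CH2:9]N`, a formamide. Reading the drawn structures against each other gives the list of changes. C6-C9 forms, so the aminomethyl group ends up on the former imine carbon. N7-C8 forms, so the formyl group ends up on nitrogen. C9-C8 breaks, the bond between the two carbon atoms of the aldehyde. C6-N7 drops to a single bond. The whole event can be written as `[H]/[N:7]=[CH:6]\C.N[CH2:9][CH:8]=O>>C[CH:6]([NH:7][CH:8]=O)[CH2:9]N`, and in it the reacting atoms C6, N7, C8 and C9 form a ring of four atoms at the transition state.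

The drawn structures leave several things open. Where do the four atoms stand, and what has the system already paid, at the start of the stretch in which the bonds change? Which of the two new bonds comes along the path ahead of the other? Where on that stretch does the transition state lie, and how high is it? These are questions for the computed path, and two conventions are needed to follow it. For the energies, energies are given in electronic energy at B3LYP-D3(BJ)/def2-SVP in the gas phase, unless something else is named, and a barrier is counted from the complex of the two partners. For the bonding, the bond orders are of Wiberg's kind, in the IAO basis.

The place to look at the beginning of the stretch is the pair of contacts across the ring, set against the carbon-carbon bond of the aldehyde: at 1% of the stretch of the path in which the bonds change the electronic energy at B3LYP-D3(BJ)/def2-SVP in the gas phase is 24.2 kcal/mol above the complex of the two partners, with C6-C9 at 2.60 Å (bond order 0.01), N7-C8 at 2.15 Å (0.14), C9-C8 at 1.55 Å (0.94).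

The next thing to follow is the sequence of the two new bonds, one made at nitrogen and one at carbon. On this matter, along the path C6-C9 lags behind N7-C8. A marker exists for each of them: N7-C8 is half changed at 28% of the stretch of the path in which the bonds change, and C6-C9 is half changed at 47% of that stretch. For the carbon-carbon bond of the aldehyde the corresponding marker is this: C9-C8 is half changed at 30% of that stretch.

As to the position of the saddle point, the transition state lies at 30% of that stretch.

Beyond the saddle point the interest lies in the aminomethyl fragment and its two carbon neighbours, C8 on one side and C6 on the other. The calculation finds that at 51% of the stretch of the path in which the bonds change the electronic energy at B3LYP-D3(BJ)/def2-SVP in the gas phase is 45.5 kcal/mol above the complex of the two partners, with C6-C9 at 2.32 Å (bond order 0.54), N7-C8 at 1.44 Å (0.96), C9-C8 at 2.40 Å (0.11).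

What remains is the height of the step. The path's own top corresponds to a barrier in electronic energy above the complex of the two partners at B3LYP-D3(BJ)/def2-SVP in the gas phase that comes to 63.1 kcal/mol. A single-point treatment on the same geometries yields a barrier in electronic energy above the complex of the two partners at ωB97M-V/def2-TZVP//B3LYP-D3(BJ)/def2-SVP in the gas phase that comes to 66.4 kcal/mol.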